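What could the forecaster see, and what was hidden? It could see the drawn structures, the list of bonds that change, the method and the medium. It could see no energy, no length and no bond order. The starting molecule is `C[O:3][CH:1](N)[CH:9](C)[C:6]#N`. C1 bears the methoxy oxygen O3 and an amino group. Its neighbour C9 bears a methyl group and the cyano carbon C6. The products are `C/[CH:9]=[CH:1]\N` and `C[O:3][C:6]#N`. Reading one side against the other, O3-C6 forms, C9-C6 breaks, C1-O3 breaks, and C1-C9 rises to a double bond. The four atoms O3, C1, C9 and C6 close a ring of four at the transition state.

What did the forecaster make of this? The forecaster reasoned that a ring of four atoms lines its orbitals up poorly and that two sigma bonds must be traded at once. It expected a costly step on that ground. The forecaster thought that the amino group on C1 would take up the positive character left there as the oxygen departs. It reasoned that the cyano carbon would accept the oxygen. These two helpers were expected to offset only part of the penalty, and the guessed barrier was set accordingly. The forecaster argued that the eased departure of the oxygen would leave the other two bond changes trailing. It expected those two to stand at a like degree of change, with a long new contact to oxygen and a strongly stretched bond to the cyano carbon. The forecaster concluded that the transition state would be central.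

What has to be known next is the geometry at the saddle point. The reference values come from the ends of the path, where the calculation gives C9-C6 at 1.47 Å at the reactant end of the path and C1-O3 at 1.42 Å. At the top of the path the calculation gives lengths of 1.58 Å for O3-C6 and 1.57 Å for C9-C6 and 2.10 Å for C1-O3 at the transition state.

How far has each bond changed there? A convention is needed to answer: the bond orders are of Wiberg's kind, in the IAO basis and the charges are IAO charges, at B3LYP-D3(BJ)/def2-SVP. By that count, C1-O3 has covered 71% of the way to its product bond order at the transition state, and O3-C6 has covered 53% of the way to its product bond order. For the bond to the cyano carbon, C9-C6 has covered 19% of the way to its product bond order. O3-C6 and C9-C6 thus stand further apart in their degree of change than the forecaster expected. As for the sequence, along the path C9-C6 lags behind O3-C6, and along the path C9-C6 lags behind C1-O3. Over the whole ring, on average the three forming and breaking bonds stand at 48% of their change in bond order at the transition state.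

How high is the climb? The convention comes before the number: barriers are counted from the minimum at the reactant end of the path; unless something else is named they are given in electronic energy, in the gas phase, at ωB97M-V/def2-TZVP//B3LYP-D3(BJ)/def2-SVP. The calculation gives a barrier of 63.1 kcal/mol in electronic energy above the minimum at the reactant end of the path at ωB97M-V/def2-TZVP//B3LYP-D3(BJ)/def2-SVP in the gas phase. For the whole step it gives a reaction energy of 27.5 kcal/mol in electronic energy between the minima at the two ends of the path at ωB97M-V/def2-TZVP//B3LYP-D3(BJ)/def2-SVP in the gas phase.

Now the verdicts, item by item. On the position of the saddle point: the blind forecast that the transition state would be central holds: the transition state is central. On the new bond to oxygen: the blind forecast of 1.95 Å for O3-C6 at the transition state came out 0.37 Å too long. On the bond to the cyano carbon: the forecast of 2.05 Å for C9-C6 came out 0.48 Å too long. On the barrier: the blind forecast of 46.0 kcal/mol for the barrier in electronic energy above the minimum at the reactant end of the path at ωB97M-V/def2-TZVP//B3LYP-D3(BJ)/def2-SVP in the gas phase came out 17.1 kcal/mol too low.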